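Notes to self on `C[O-:8].C=C[CH2:5][F:2]>>C=C[CH2:5][O:8]C.[F-:2]`. Start with what is drawn. O8 is the anionic oxygen of methoxide and carries one methyl group. C5 is a methylene carbon: on one side it bears F2, on the other it is joined to a vinyl group, which makes it the allylic position. O8-C5 forms, C5-F2 breaks, and F2 departs with the negative charge. The products are the ether `C=CCOC` and `[F-]`.

What would one say without a computer? The forecaster reasoned that the neighbouring double bond should help the crossing point by spreading out the building charge. Against that, the forecaster judged fluoride a poor leaving group, and it reasoned that the strong carbon-fluorine bond would keep the climb from being easy. The forecaster also thought a polar aprotic continuum should stabilise the compact separate anion more than the saddle point with its spread-out charge. For the energy balance, the forecaster argued that swapping the carbon-fluorine bond for a carbon-oxygen bond would cost something, but it expected the move of the charge onto fluoride to pay for this and leave the step clearly downhill.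

Now the convention: energies are given in electronic energy at ωB97M-V/def2-TZVP//B3LYP-D3(BJ)/ma-def2-SVP (with p functions on hydrogen) in a conductor-like polarizable continuum model of acetonitrile, unless something else is named, and a barrier is counted from the separated molecules; the geometries were optimised in that medium too. For this saddle point the calculation finds a barrier of 11.4 kcal/mol in electronic energy above the separated molecules at ωB97M-V/def2-TZVP//B3LYP-D3(BJ)/ma-def2-SVP (with p functions on hydrogen) in a conductor-like polarizable continuum model of acetonitrile. On the climb, the blind forecast of 20.0 kcal/mol for the barrier in electronic energy above the separated molecules at ωB97M-V/def2-TZVP//B3LYP-D3(BJ)/ma-def2-SVP (with p functions on hydrogen) in a conductor-like polarizable continuum model of acetonitrile was 8.6 kcal/mol too high. Between the two sides there is a -25.8 kcal/mol reaction energy in electronic energy between the separate, relaxed molecules of the two sides at ωB97M-V/def2-TZVP//B3LYP-D3(BJ)/ma-def2-SVP (with p functions on hydrogen) in a conductor-like polarizable continuum model of acetonitrile. The blind forecast of -22.0 kcal/mol for the reaction energy in electronic energy between the separate, relaxed molecules of the two sides at ωB97M-V/def2-TZVP//B3LYP-D3(BJ)/ma-def2-SVP (with p functions on hydrogen) in a conductor-like polarizable continuum model of acetonitrile was 3.8 kcal/mol too high.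

That one saddle point can be quoted with other numbers. Keeping the structures fixed and changing the functional: on the geometries optimised at B3LYP-D3(BJ)/ma-def2-SVP (with p functions on hydrogen), the saddle point's and those of the minima on both sides, the barrier in electronic energy above the separated molecules in a conductor-like polarizable continuum model of acetonitrile comes to 9.3 kcal/mol at B3LYP-D3(BJ)/ma-def2-SVP (with p functions on hydrogen), 10.3 kcal/mol at PBE0-D3(BJ)/def2-TZVP, 12.6 kcal/mol at ωB97X-D/def2-TZVP and 11.4 kcal/mol at ωB97M-V/def2-TZVP.

Then the medium, taken one at a time. For the chlorinated solvent model, going from the gas phase to a conductor-like polarizable continuum model of dichloromethane at B3LYP-D3(BJ)/ma-def2-SVP (with p functions on hydrogen), both on the geometries optimised in a conductor-like polarizable continuum model of acetonitrile, in electronic energy, raises the barrier, counted from the separated molecules, by 16.8 kcal/mol. In the home medium, going from the gas phase to a conductor-like polarizable continuum model of acetonitrile at B3LYP-D3(BJ)/ma-def2-SVP (with p functions on hydrogen), both on the geometries optimised in a conductor-like polarizable continuum model of acetonitrile, in electronic energy, raises the barrier, counted from the separated molecules, by 18.4 kcal/mol. For the aqueous model, going from the gas phase to a conductor-like polarizable continuum model of water at B3LYP-D3(BJ)/ma-def2-SVP (with p functions on hydrogen), both on the geometries optimised in a conductor-like polarizable continuum model of acetonitrile, in electronic energy, raises the barrier, counted from the separated molecules, by 18.7 kcal/mol.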